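The forecaster thought at once of a thermal ring closure of a four-carbon diene chain to a cyclobutene. The open compound `C/[CH:7]=[C:1](N)\[C:3](C)=[CH:4]/N` carries the chain C4, C3, C1, C7. An amino group stands on the terminal carbon C4 and a second one on the internal carbon C1, while methyl groups stand on C3 and on C7. In the ring compound `C[C:3]1=[C:1](N)[CH:7](C)[CH:4]1N` the two chain ends are joined, so a ring of four atoms closes. C4-C7 forms as the new bond. C1-C7 drops to a single bond, C3-C4 drops to a single bond, and C1-C3 rises to a double bond inside the ring.

The forecaster reasoned that the amino group on the chain end would ease the twisting of the terminal bonds. It reasoned that the internal amino group would gain nothing much from the closure. The forecaster held that no acceptor group was present to pair with the two amino groups, so a further easing should be absent. The product was expected to give up the extended conjugation of the open chain, and the closure was expected to cost energy overall. The forecaster concluded that a bare diene closure would be demanding and that the easing from the terminal amino group would be offset by the energy cost of the closure. The forecaster inferred that such a closure should push the transition state toward the product side, and it expected the distance between the chain ends to be contracted there to the range thought typical of a closure of this kind.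

The geometry comes next. The calculation locates a transition state in which the reacting atoms form a ring of four, with a single imaginary frequency of 511i cm-1, and the path runs in one stage. At this point it gives C4-C7 at 2.30 Å at the transition state, against C4-C7 at 1.59 Å at the product end of the path. How far have the bonds changed there? For what follows, the charges are IAO charges and the bond orders are of Wiberg's kind, in the IAO basis, at B3LYP-D3(BJ)/def2-SVP. The calculation gives a C4-C7 bond order of 0.46 at the transition state, and C4-C7 has covered 48% of the way to its product bond order. Along the chain it finds a C1-C7 bond order of 1.26, a C1-C3 bond order of 1.44 and a C3-C4 bond order of 1.25. The two ends of the chain can also be asked for their charges. The calculation puts a charge of -0.03 e on C4 at the reactant end of the path and a charge of -0.24 e on C7. At the saddle point it puts a charge of 0.03 e on C4 at the transition state and a charge of -0.24 e on C7.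

The question of height remains. As to the convention, barriers are counted from the minimum at the reactant end of the path; unless something else is named they are given in electronic energy, in the gas phase, at ωB97M-V/def2-TZVP//B3LYP-D3(BJ)/def2-SVP. The calculation gives a 52.2 kcal/mol barrier in electronic energy above the minimum at the reactant end of the path at ωB97M-V/def2-TZVP//B3LYP-D3(BJ)/def2-SVP in the gas phase. For the whole step it gives a reaction energy of 6.4 kcal/mol in electronic energy between the minima at the two ends of the path at ωB97M-V/def2-TZVP//B3LYP-D3(BJ)/def2-SVP in the gas phase.

The guesses can now be taken one by one. On the distance between the chain ends, the blind forecast of 2.15 Å for C4-C7 at the transition state came out 0.15 Å too short, which counts as a hit. On the place of the saddle point along the path, the blind forecast that the transition state would be late does not hold: the transition state is central. On the height, the blind forecast of 38.0 kcal/mol for the barrier in electronic energy above the minimum at the reactant end of the path at ωB97M-V/def2-TZVP//B3LYP-D3(BJ)/def2-SVP in the gas phase came out 14.2 kcal/mol too low.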